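Question: for the step `[H]/N=[C:6](/C)[O:5][CH:1](C)[OH:3]>>C[CH:1]=[O:5].[H]/N=[C:6](\C)[OH:3]`, how high is the barrier, how long are the changing bonds at C6 at the saddle point, and where does the saddle point stand between the two sides?

The forecaster thought at once of a four-centre fragmentation. It pictured O3 swinging toward C6 and thought that O5 would be left on C1 as the carbonyl oxygen of the aldehyde. The forecaster reasoned that C6, O5, C1 and O3 would close a small ring at the transition state. Such a ring was expected to cost a great deal of energy, since two bonds would break and one would form through poorly aligned lone pairs. Against that cost the forecaster argued that the imine nitrogen would help. It reasoned that the nitrogen would take up electron density as O3 adds, so that C6 should behave like an acyl carbon. The methyl group on C1 was expected to give only weak support to the developing carbonyl carbon, and the methyl group on C6 was thought to be a spectator. The forecaster reasoned that no proton moves, so that O5 would leave without acidic help. The barrier was therefore expected to be high but not extreme. The forecaster argued further that bond making at C6 and bond breaking at O5 and C1 would have to progress jointly, so that the transition state should be central. From that joint progress the forecaster inferred a length for each of the two changing bonds at the imine carbon.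

What the drawn structures themselves say is brief. The reactant `[H]/N=[C:6](/C)[O:5][CH:1](C)[OH:3]` gives two products, `C[CH:1]=[O:5]` and `[H]/N=[C:6](\C)[OH:3]`. C6-O3 forms. C6-O5 breaks, and C1-O3 breaks. C1-O5 rises to a double bond. The reacting atoms form a ring of four atoms at the transition state.

The energies are electronic energies at B3LYP-D3/TZVP in the gas phase, each side as the set optimised it, each molecule on its own: the energies and the saddle point come from the RGD1 data set, which assigned the saddle point to this reaction with a trained classifier and reports no path followed from it at a DFT level. Ours are the bond orders (Wiberg, IAO basis) and the IAO charges, at B3LYP-D3(BJ)/def2-SVP on the set's geometries.

Geometry comes before energy in this answer. For the new bond the optimised saddle point has a C6-O3 distance of 1.71 Å at the transition state. On that distance, the forecast of 1.95 Å for C6-O3 was 0.24 Å too long. The bond from the same carbon to the departing oxygen appears with a C6-O5 distance of 1.85 Å. The forecast of 1.85 Å for C6-O5 was exactly right, which counts as a hit. The third changing bond of the ring shows a C1-O3 distance of 1.60 Å.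

Next, how far has each bond come in bond order? For the two bonds at C6, C6-O3 stands at 49% of its change in bond order, and C6-O5 stands at 60% of its change in bond order. At the other carbon, C1-O3 stands at 32% of its change in bond order. Of the two breaking bonds, at the transition state, C6-O5 is further along than C1-O3. Over the whole ring, on average the three forming and breaking bonds stand at 47% of their change in bond order at the transition state. As to where the saddle point stands, the blind forecast that the transition state would be central holds: the transition state is central.

Now the energies. Between the two sides the calculation finds a reaction energy that comes to 11.9 kcal/mol. The way back has a reverse barrier of 54.2 kcal/mol above the separate products. In the forward direction there is a barrier of 66.1 kcal/mol above the reactant. For this height, the blind forecast of 38.0 kcal/mol for the barrier was 28.1 kcal/mol too low.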